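The forecaster saw `c1ccc2c(c1)c(ns2)NC([C@H](C)[N:4](CCC[CH2:3][Br:7])C1CCCCC1)=O>>[C@H](C(Nc1nsc2ccccc21)=O)([N+:4]1(C2CCCCC2)CCC[CH2:3]1)C.[Br-:7]` and thought at once of charge.

In kind, the step is a cyclisation in which an amine expels bromide from its own chain.

What should that charge cost? The forecaster reasoned that a neutral molecule turning into a separating cation and anion in the gas phase should pay dearly for it.

What might lower the cost? The forecaster expected bromide to be a good, polarizable leaving group. It thought the tether would remove the penalties of approach. It reasoned that the amide hydrogen might reach toward the departing bromide. The electron-poor ring on the amide should make that hydrogen more acidic, the forecaster argued. It expected this contact and the developing ammonium charge to steady the ion pair.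

What might raise the cost? The forecaster judged that the cyclohexyl group and the branched carbon would shield N4. It expected the nearby carbonyl group to make N4 somewhat less nucleophilic. It thought folded contacts in the reactant might have to be given up.

Where should the balance lie? The forecaster concluded that these opposing effects should balance at one figure for the barrier.

And what should the transition state look like? The forecaster reasoned that charge separation should demand a late structure with respect to the leaving group. It expected C3-Br7 to be strongly stretched there. It also expected N4-C3 to stay clearly longer than in the product.

Now the calculation.

The origin of both energies and geometries is OrbMol v2, a neural network potential.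

Values are gas-phase electronic energy, measured from the path's first minimum.

How high is the climb? The calculation yields a barrier that comes to 26.5 kcal/mol. One starting conformer lies behind the barrier.

The blind guess of 22.0 kcal/mol for the barrier proved 4.5 kcal/mol too low.

What is the energy balance of the ring closure? The closure comes with a -9.4 kcal/mol reaction energy from start to end of the path, where the products lie together as an ion pair.

What bond orders do the two changing bonds have at the transition state?

GFN2-xTB gave the bond orders, of Wiberg's kind.

The saddle point has a bond order of 0.30 for N4-C3 at the transition state and a bond order of 0.56 for C3-Br7.

What are the lengths of the breaking bond? The reactant has C3-Br7 measuring 1.95 Å at the reactant end, and the saddle point shows a C3-Br7 distance of 2.49 Å at the transition state.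

The guess of 2.60 Å for C3-Br7 lay 0.11 Å too long.

Then the new bond, N4-C3. The product has N4-C3 measuring 1.53 Å in the path's last minimum, and the saddle point shows N4-C3 at 2.10 Å at the saddle point.

The forecast of 2.10 Å for N4-C3 was right to the printed digit. The potential was trained to match ωB97M-V/def2-TZVPD.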